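`COC(OC)/[CH:3]=[CH:2]/[CH2:7][CH2:5]/[CH:9]=[CH:4]/C>>COC(OC)[C@@H:3]([C@H:4](C)[CH:9]=[CH2:5])[CH:2]=[CH2:7]`

`C/[CH:4]=[CH:9]/[CH2:5][CH2:7]/[CH:2]=[CH:3]/C(N)=O>>C[C@@H:4]([CH:9]=[CH2:5])[C@@H:3](C(N)=O)[CH:2]=[CH2:7]`

Read from left to right, both reactions drawn here are of one class: each is a Cope rearrangement.

The single change between the two structures is the group on C3: the dimethoxymethyl member carries a carbon with two methoxy groups there, and the carbamoyl member carries a carbonyl carbon with an amino group. Everything else in the two reactants is identical. Each reactant is an open chain with two carbon-carbon double bonds, C2-C3 and C4-C9, separated by the two methylene carbons C7 and C5. A methyl group stands on C4, at the far end of the chain from the varied group. In both reactions a new bond forms between C4 and C3, and the C5-C7 bond breaks. C2-C3 and C4-C9 each drop to a single bond, while C7-C2 and C9-C5 each rise to a double bond. The varied group therefore sits directly on a reacting atom, one that gains a bond. Each product is a branched diene built around the new C4-C3 bond. C3 bears the varied group and a vinyl group made of C2 and C7, and C4 bears the methyl group and a vinyl group made of C9 and C5.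

Two barriers that lie 1.0 kcal/mol or less apart count as too close to call; a barrier means, for both members, the height above the reactant at its lowest located minimum; the numbers compared are electronic energies at B3LYP-D3(BJ)/def2-SVP; the energies in both media rest on the geometries optimised in the gas phase.

In the gas phase, the dimethoxymethyl member has a barrier of 33.7 kcal/mol and the carbamoyl member one of 32.1 kcal/mol: the carbamoyl member has the lower one, by 1.6 kcal/mol.

The dimethoxymethyl member's barrier stands at 34.0 kcal/mol and the carbamoyl member's at 32.3 kcal/mol in a conductor-like polarizable continuum model of toluene, a gap of 1.7 kcal/mol with the carbamoyl member as the lower.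

From the gas phase to the conductor-like model of toluene the dimethoxymethyl member's barrier moves by +0.3 kcal/mol and the carbamoyl member's by +0.2 kcal/mol; the gap, the carbamoyl member's barrier less the dimethoxymethyl member's, goes from -1.6 kcal/mol to -1.7 kcal/mol: a move of 0.1 kcal/mol.

With 249 pairs of 192 reactions of this class counted, the median size of a barrier's move is 0.1 kcal/mol, that of a gap's move 0.1 kcal/mol; 0.3 kcal/mol or less holds for eight of ten gaps; 150 of the pairs have a gap that is called in the gas phase: in the conductor-like model of toluene the order is kept in 146 of these, turned round in none and too close to call in 4; this pair is among those counted.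

With a further pair of the class in view, the estimate of the gap in the conductor-like model of toluene is the gap in the gas phase, to within 0.3 kcal/mol in eight cases of ten; a single barrier moves no further here than a gap: 0.1 kcal/mol in the median against 0.1 kcal/mol; how true the continuum model is lies outside these numbers.

Here the gap moves by 0.1 kcal/mol and so lies within the 0.3 kcal/mol that eight of ten keep; the pair's order holds: the carbamoyl member has the lower barrier in the gas phase and in the conductor-like model of toluene.

How often such an estimate holds was counted on some computed cases of the class; for further cases it may hold less often.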